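`CN=[C:6]=[N:4]Cc1ccccc1.C[C:1](=[O:5])[OH:7]`

N4 carries a benzyl group and the other nitrogen a methyl group, and C6 stands between these two nitrogens as the central carbon of a cumulated chain. In the acid, C1 bears a methyl group, the doubly bonded O5 and the hydroxyl oxygen O7, which holds H7. The reaction as drawn is `CN=[C:6]=[N:4]Cc1ccccc1.C[C:1](=[O:5])[OH:7]>>C/N=[C:6](/[NH:4]Cc1ccccc1)[O:5][C:1](C)=[O:7]`. As drawn, from left to right, this step is an addition of a carboxylic acid to a carbodiimide over a ring of six, giving the O-acylisourea. In the drawing, N4-H7 forms, C6-O5 forms and O7-H7 breaks, while N4-C6 and O5-C1 each drop to a single bond and C1-O7 rises to a double bond.

The forecaster reasoned that the two ends of the acid would span the carbon-nitrogen double bond, with O5 going to C6 and H7 going to N4. It assumed that H7 would already point at N4 in the complex of the two partners. The forecaster expected N4-H7 to change ahead of C6-O5 because N4 should turn basic as soon as O5 approaches. It reasoned that both motions would belong to one transition state, so the path should run in a single stage. The transition state should lie roughly midway, with H7 in flight between O7 and N4. The forecaster judged that the relaxed cyclic arrangement and the good proton donor should make the barrier easy to cross.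

Now the calculation. Energies are given in electronic energy at B3LYP-D3(BJ)/def2-SVP in the gas phase, unless something else is named, and a barrier is counted from the complex of the two partners. The charges are IAO charges and the bond orders are of Wiberg's kind, in the IAO basis. The atoms to watch are H7, between N4 and O7, and O5 with C6. 26% into the stretch of the path in which the bonds change, the electronic energy at B3LYP-D3(BJ)/def2-SVP in the gas phase stands at 9.6 kcal/mol above the complex of the two partners; N4-H7 is 1.51 Å long (bond order 0.23), C6-O5 is 2.27 Å long (0.08), O7-H7 is 1.03 Å long (0.62).

Where does the transition state lie? The transition state comes at 41% of the stretch of the path in which the bonds change. The blind forecast that the transition state would be central holds: the three forming and breaking bonds have made 50% of their change in bond order at the transition state, on average: by that measure (under 40% early, over 60% late) it is central; where it lies on the way, in per cent of the stretch, is another measure.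

How high is that transition state? The climb comes out as a barrier of 16.9 kcal/mol in electronic energy above the complex of the two partners at ωB97M-V/def2-TZVP//B3LYP-D3(BJ)/def2-SVP in the gas phase. The path's own profile carries a barrier of 15.4 kcal/mol in electronic energy above the complex of the two partners at B3LYP-D3(BJ)/def2-SVP in the gas phase. The blind forecast of 14.0 kcal/mol for the barrier in electronic energy above the complex of the two partners at B3LYP-D3(BJ)/def2-SVP in the gas phase was 1.4 kcal/mol too low, which counts as a hit.

As for the course of the bonds, the blind forecast that the path would run in one stage holds: along the path the bonds change in one stage. In which sequence do N4-H7 and C6-O5 change? The forecast that N4-H7 would change before C6-O5 along the path holds: along the path C6-O5 lags behind N4-H7. N4-H7 reaches half of its change at 37% of the stretch of the path in which the bonds change, and C6-O5 reaches half of its change at 59% of that stretch. What of O7-H7, the bond that breaks? Along the path O7-H7 and N4-H7 change together.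

Past the transition state, the atoms to look at are O5 and C6. 50% into the stretch of the path in which the bonds change, the electronic energy at B3LYP-D3(BJ)/def2-SVP in the gas phase stands at 14.6 kcal/mol above the complex of the two partners; N4-H7 is 1.08 Å long (bond order 0.67), C6-O5 is 1.99 Å long (0.33), O7-H7 is 1.49 Å long (0.20). The point at 50% of that stretch is not the path's end: its energy stands 20.1 kcal/mol above the minimum at the product end of the path. The calculation gives a reaction energy in electronic energy between the minima at the two ends of the path at B3LYP-D3(BJ)/def2-SVP in the gas phase that comes to -5.5 kcal/mol.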